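`C[C:8]1(C)[CH:6]=[CH:1][CH:7]=[CH:5][S:2]1>>C[C:8](C)=[CH:6]/[CH:1]=[CH:7]\[CH:5]=[S:2]` and `C[C:8]1(C)[S:2][CH:5]=[CH:7][CH:1]=[C:6]1c1cccnc1>>C[C:8](C)=[C:6](c1cccnc1)/[CH:1]=[CH:7]\[CH:5]=[S:2]`.

The pair shown is made of two reactions of a single class: each time, from left to right as drawn, a six-electron ring opening of a 2H-thiopyran, in which the bond from sulfur to the saturated ring carbon breaks, to an open-chain thiocarbonyl compound with a cis middle double bond.

Both the hydrogen member and the 3-pyridyl member have the same ring on the left-hand side: six atoms, five of them carbon and one sulfur, with two methyl groups on the one saturated ring carbon. Around this ring the atoms run S2, C8, C6, C1, C7, C5 and back to S2. On the right-hand side of each reaction stands an open chain in the sequence S2, C5, C7, C1, C6, C8, with sulfur at one end and the two methyl groups on the carbon at the other. The S2-C8 bond breaks. C6-C1 and C7-C5 each drop to a single bond. S2-C5, C1-C7 and C8-C6 each rise to a double bond. The one group changed from member to member sits on C6: a hydrogen atom in the hydrogen member, and in the 3-pyridyl member a 3-pyridyl ring bound through one of its carbon atoms. It stands on C6 on both sides of the reaction. C6 is itself an atom whose bonds change, and it is bonded to C8, one end of the broken bond.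

For both members the reaction energy is taken between the reactant and the product, each at its lowest located minimum, right-hand side less left-hand side; the same structures, those optimised at B3LYP-D3(BJ)/def2-SVP, are used at both levels; the four reaction energies are electronic energies, computed for the gas phase; reaction energies are ranked with their signs, the more negative being the lower, and not ranked at 1.0 kcal/mol or less apart. The hydrogen member has a reaction energy of 6.4 kcal/mol at B3LYP/def2-SVP, the 3-pyridyl member one of 12.4 kcal/mol, so that the hydrogen member lies 6.0 kcal/mol lower. At B3LYP-D3(BJ)/def2-SVP the reaction energy of the hydrogen member is 10.9 kcal/mol and that of the 3-pyridyl member 15.3 kcal/mol: a difference of 4.4 kcal/mol, and the hydrogen member lies lower. Run the 3-pyridyl member's reaction forwards and the hydrogen member's backwards, on paper: the energy of that exchange is the 3-pyridyl member's reaction energy less the hydrogen member's. Between B3LYP/def2-SVP and B3LYP-D3(BJ)/def2-SVP the shifts in reaction energy are +4.5 kcal/mol for the hydrogen member, +2.9 kcal/mol for the 3-pyridyl member; with its sign, the difference is +6.0 kcal/mol before and +4.4 kcal/mol after the change, 1.6 kcal/mol apart. In this class, where 263 pairs of 242 reactions are counted, the median sizes are 3.0 kcal/mol for the shift of a reaction energy and 0.3 kcal/mol for the change of a difference; in eight pairs out of ten the change stays at 1.5 kcal/mol or less; ranking is possible at B3LYP/def2-SVP for 220 pairs: at B3LYP-D3(BJ)/def2-SVP the ranking comes out the same in 215, opposite in none, too close to call in 5; this pair was itself counted for the class. For a pair of the class that was not counted, the difference at B3LYP/def2-SVP serves as the estimate at B3LYP-D3(BJ)/def2-SVP, to within 1.5 kcal/mol eight times out of ten; the ranking is kept in 215 of 220 ranked pairs; for a single reaction energy the median shift is 3.0 kcal/mol: at least twice a difference's 0.3 kcal/mol; agreement between the two settings is counted; the accuracy of either level is a separate matter. Held against that rule, this pair's difference changes by 1.6 kcal/mol, outside the rule's 1.5 kcal/mol; the hydrogen member stays the lower member, at B3LYP/def2-SVP and at B3LYP-D3(BJ)/def2-SVP.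

How often such an estimate holds was counted on some computed cases of the class; for further cases it may hold less often.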